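What can I read off this step from its drawing, atom by atom?

Start with the groups at the reacting atoms in `O=C[C@H]1C[C@H:1]2[CH:6]=[N:4][C@@H:3]1[N:7]=[N:2]2>>O=C[C@H]1C[CH:1]=[CH:6][N:4]=[CH:3]1.[N:2]#[N:7]`: C3 has a ring carbon beside it that carries the formyl group, and C1 has a methylene group beside it. As drawn, from left to right, this step is a retro-Diels-Alder loss of dinitrogen from the bicyclic adduct of an azine and an alkene.

On the left stands one molecule, with C1 and C3 as its bridgehead carbons, each bearing one hydrogen. Three bridges of two atoms join them. One is N2 and N7, linked by a double bond. One is C6 and N4, also linked by a double bond, with one hydrogen on C6 and none on N4. The third is the methylene group with the formyl-bearing carbon. C3 is bonded to two nitrogens, N4 and N7, and C1 to one, N2.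

On the right stand two molecules. One is dinitrogen, made of N2 and N7. The other is a monocyclic six-membered ring with one ring nitrogen and a formyl group on a ring carbon.

Two bonds break, C1-N2 and N7-C3. The product side has no bond between atoms that were apart on the left. Within the ring, C1-C6 rises to a double bond, C3-N4 rises to a double bond, and N4-C6 drops to a single bond. N2-N7 rises to a triple bond.

A reaction energy is the difference between the separate, relaxed molecules of the two sides; the comparison is of electronic energies in the gas phase; the geometries come from B3LYP-D3(BJ)/def2-SVP and stay the same at both levels. At M06-2X/def2-TZVP this step's reaction energy is -34.3 kcal/mol; at ωB97M-V/def2-TZVP it is -32.4 kcal/mol; the shift is +1.9 kcal/mol. Within the class, over 538 counted steps, the same change of level shifts the reaction energy by +2.1 kcal/mol in the median, by +1.8 kcal/mol to +2.5 kcal/mol in eight of ten; this step, one of those counted, lies inside that span. With a further step of this class in hand, its reaction energy at M06-2X/def2-TZVP plus 2.1 kcal/mol stands for the one at ωB97M-V/def2-TZVP; the margin is 0.4 kcal/mol, that span's farthest reach from its median; that margin is on the change of level alone. Worked on this step, -34.3 kcal/mol plus 2.1 kcal/mol makes -32.2 kcal/mol; the calculation at ωB97M-V/def2-TZVP has -32.4 kcal/mol; the difference, 0.2 kcal/mol, is inside the margin.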